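First reaction: `C[C:16](=[CH2:7])[CH2:6][CH:13](O)[OH:15]>>O[CH:13]=[O:15].C[C:16]([CH3:7])=[CH2:6]`. Second reaction: `C=[CH:2]C.[H]/[N:4]=[CH:1]/[CH:5]=[C:11]=[O:3]>>C=[C:2](C)[C:11](=[O:3])/[CH:5]=[CH:1]\[NH2:4]`. Two reactions that share no molecule, to keep apart in my head.

Start with the first reaction. One molecule goes in, a small open chain with a geminal diol at one end and a terminal alkene at the other. Walking along it: C13 carries two hydroxyl groups and one hydrogen. One hydroxyl group is O15 with its hydrogen H15, and the other has no label. C13 is tied to the methylene carbon C6. C6 is tied to C16, and C16 carries a methyl group and the double bond out to the methylene end C7. Two molecules come out: formic acid, built on C13, and isobutene, built on C16.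

Now the bonds. H15 moves from oxygen to carbon: O15-H15 breaks and C7-H15 forms. C13-C6 breaks, and that is the cut separating the two products. C13-O15 rises to a double bond, which gives the carbonyl group of formic acid. C6-C16 rises to a double bond and C16-C7 drops to a single bond, meaning the alkene has shifted one position along the chain. Isobutene's two methyl groups are then the old one on C16 and the new one at C7, and C6 is its methylene end. Count: two bonds break, one forms. At the transition state the reacting atoms H15, O15, C13, C6, C16 and C7 form a ring of six atoms.

The level is ωB97M-V/def2-TZVP on geometries from B3LYP-D3(BJ)/def2-SVP in the gas phase throughout; the first reaction's barriers are counted from the minimum at the reactant end of the path, the second's from the separated molecules. Zero-point and thermal terms come from a frequency calculation at B3LYP-D3(BJ)/def2-SVP, at 298.15 K. From electronic energy to free energy, the first reaction's barrier in kcal/mol reads 38.5 (electronic energy), 34.4 (zero-point energy added), 34.2 (enthalpy), 34.8 (free energy, harmonic, 1 atm), 34.6 (free energy, low modes after Grimme, 1 M).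

The second reaction has the opposite count: two molecules go in, one comes out. One partner is propene. Its named atoms are C2, the central alkene carbon, and H2, the hydrogen on it. C2 also carries a methyl group and a double bond to a methylene end. The other partner is a short chain with two functions in it. N4 is an imine nitrogen with a hydrogen of its own, double-bonded to C1. C1 is tied to C5, C5 is double-bonded to C11, and C11 is double-bonded to O3, which makes C5, C11 and O3 a ketene. C1 and C5 each bear one hydrogen.

The product is one open chain. C11 now stands between C2 and C5 as a ketone carbon and keeps O3. C2 still holds its methyl group and its methylene end. N4 is an amino group with two hydrogens, one of them the former H2.

The bonds again. C11-C2 forms, and that is the new carbon-carbon link joining the two molecules. H2 moves from carbon to nitrogen: C2-H2 breaks and N4-H2 forms. Along the chain the double bonds shift: N4-C1 drops to a single bond, C5-C1 rises to a double bond, and C11-C5 drops to a single bond. Count: two bonds form, one breaks. At the transition state six of the seven named atoms form a ring, namely C2, C11, C5, C1, N4 and H2, and the C11-O3 bond, which is drawn double on both sides and changes only in its computed order, lies outside it, with O3 as the atom left out. What is new at the end is an amino group on C1 and a ketone at C11, in place of the imine and the ketene.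

From electronic energy to free energy, the second reaction's barrier in kcal/mol reads 32.4 (electronic energy), 31.3 (zero-point energy added), 30.6 (enthalpy), 43.5 (free energy, harmonic, 1 atm), 41.9 (free energy, low modes after Grimme, 1 M).

Count the molecules on the left of each drawing: one in the first reaction, two in the second. At 298.15 K a move of the standard state from 1 atm to 1 M takes 1.9 kcal/mol (RT ln 24.46) off a free-energy barrier where two molecules become one saddle point, as in the second reaction; where one species goes in, as in the first reaction, it changes nothing. The low modes' treatment after Grimme moves the first reaction's barrier by about -0.1 and the second's by about +0.3 kcal/mol in the last step, apart from the standard state.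

Now the drawings next to each other. Neither shows a formal charge on any atom. In both, a hydrogen travels between two heavy atoms within a ring of six atoms: from oxygen to carbon in the first reaction, from carbon to nitrogen in the second. In both, a carbon-carbon single bond is at stake, cut in the first reaction and made in the second. Each has a carbonyl group on the product side: a new one in formic acid, and in the second reaction the ketene's carbon and oxygen carried over into a ketone. The first reaction holds carbon, hydrogen and oxygen alone, while the second brings in nitrogen. The two differ in plenty besides the count of molecules: functional groups, chain length, what ends up where.

Set side by side, the second reaction starts from two molecules, the first reaction from one; in both a hydrogen is among the atoms whose bonds form or break. With the diol on one side and the propene and ketene pair on the other, the first reaction's barrier is the higher by 6.1 kcal/mol in electronic energy and the lower by 7.3 kcal/mol in free energy (low modes after Grimme, 1 M): the two have changed places. One drawing takes a molecule apart into two, the other joins two molecules into one. Zero-point energy changes the first reaction's barrier less the second's by -3.0, the step to enthalpy by +0.5, the step to free energy by -12.3 and the last step by +1.4 kcal/mol: -13.4 kcal/mol in all, from +6.1 kcal/mol in electronic energy to -7.3 kcal/mol in free energy (low modes after Grimme, 1 M); a plus raises the first reaction's barrier against the second's. Of the four steps the step to free energy moves the gap most; what the step to free energy gives, the last step takes back in part. Going by what enters each drawing, from enthalpy to free energy (harmonic, 1 atm) the second reaction's barrier shifts by +12.9 and the first reaction's by +0.6 kcal/mol; 12.3 kcal/mol lies between the two steps, and the higher one is the second reaction's.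

The diol is one molecule going in and still one structure at its saddle point, and O15-H15 and C13-C6 are the bonds in it that break. The first reaction's step from enthalpy to free energy (harmonic, 1 atm), +0.6 kcal/mol, by its parts: 0.0 from translation, +0.1 from rotation, +0.5 kcal/mol from vibrations. Propene and the ketene chain are two molecules going in and one structure at the saddle point, and C11-C2 and N4-H2 are the bonds in it that form. Of the second reaction's step of +12.9 kcal/mol from enthalpy to free energy (harmonic, 1 atm), translation gives +10.7, rotation +5.6, the vibrations -3.4 kcal/mol. Lining up the diol with the propene and ketene pair, translation and rotation, the motion of whole molecules, move the second reaction's barrier by +16.3 and the first reaction's by +0.1 kcal/mol: in the second reaction the vibrations give back a part of what the lost motion costs. For these same two drawings, as in 100 of 100 pairs of this kind, the reaction from two molecules has the higher step from enthalpy to free energy. Two molecules that move and turn freely become one structure at the saddle point; motions of whole molecules become vibrations, entropy is lost, and at 298.15 K that loss raises the free-energy barrier.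

Reading each reaction on its own once more, the diol's split and the pair's joining, the step that moves the barrier most is the step from electronic energy to electronic energy with zero-point energy in the first reaction (-4.1 kcal/mol) and the step from enthalpy to free energy (harmonic, 1 atm) in the second (+12.9 kcal/mol).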